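`C/[N+:2]([CH2-:6])=[CH:3]/C.CO[CH:5]=[CH2:9]>>CO[C@@H:5]1[CH2:6][N:2](C)[C@H:3](C)[CH2:9]1`

`C/[N+:2]([CH2-:6])=[CH:3]/C.N#CC[CH:5]=[CH2:9]>>C[N:2]1[CH2:6][C@@H:5](CC#N)[CH2:9][C@H:3]1C`

Taken from left to right as drawn, the one reaction is a 1,3-dipolar cycloaddition of an azomethine ylide to an alkene and so is the other.

One group is all that differs: the methoxy member has a methoxy group on C5, and the cyanomethyl member has a cyanomethyl group on that same carbon. On the left-hand side of each stand two separate molecules. One is the azomethine ylide, identical in both members: N2 bears a methyl group, a positive formal charge and a double bond to C3, which has a methyl group of its own, while C6 is a methylene end with a negative formal charge. The other is the alkene, with a double bond between C5 and its unsubstituted end, C9. On the right-hand side of each stands one molecule, a saturated ring of five atoms, N2, C3, C9, C5 and C6, with both formal charges gone. The two new bonds are C3-C9 and C6-C5. C3-N2 drops to a single bond, and so does C9-C5. The changed group sits directly on C5, an atom whose bonds change: an alkene carbon on the left, a ring carbon bonded to C6 and C9 on the right. In the methoxy member, oxygen is the atom bonded to C5; in the cyanomethyl member, a methylene carbon is bonded to C5 and carries the cyano group.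

A reaction energy is, for both members, the difference between the separate, relaxed molecules of the two sides, left-hand side subtracted from right-hand side; what is compared throughout is the electronic reaction energy in the gas phase; lower means more negative or less positive, and a lower member is named only where the two differ by more than 1.0 kcal/mol; the four numbers rest on the structures optimised at B3LYP-D3(BJ)/def2-SVP.

For the reaction energy at B3LYP-D3(BJ)/def2-SVP the calculation returns -62.3 kcal/mol for the methoxy member and -69.3 kcal/mol for the cyanomethyl member; the cyanomethyl member's reaction energy is the lower of the two, by 7.0 kcal/mol.

At ωB97M-V/def2-TZVP, -67.7 kcal/mol is computed as the reaction energy of the methoxy member, -73.8 kcal/mol as that of the cyanomethyl member; the difference comes to 6.1 kcal/mol, and the lower value belongs to the cyanomethyl member.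

The cyanomethyl member's reaction energy less the methoxy member's equals the energy of an exchange on paper, in which the cyanomethyl member's reaction runs forwards and the methoxy member's backwards.

On going from B3LYP-D3(BJ)/def2-SVP to ωB97M-V/def2-TZVP the reaction energy of the methoxy member shifts by -5.4 kcal/mol, the one of the cyanomethyl member by -4.5 kcal/mol; the difference between the two changes by 0.9 kcal/mol, from -7.0 kcal/mol to -6.1 kcal/mol.

The count for this class covers 381 pairs built from 354 reactions: the median shift of a reaction energy is 6.8 kcal/mol in size, the median change of a difference 0.6 kcal/mol; eight in ten differences change by 1.3 kcal/mol or less; a lower member is named at B3LYP-D3(BJ)/def2-SVP in 298 pairs; at ωB97M-V/def2-TZVP that member stays lower in 265, gives way in 1, and the call is too close in 32; that count includes this pair.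

Looking ahead to the next pair of this class, take the difference as it stands at B3LYP-D3(BJ)/def2-SVP and use that value at ωB97M-V/def2-TZVP: eight pairs out of ten stay within 1.3 kcal/mol; in 265 of the 298 ranked pairs the lower member stays the same; single reaction energies are shifted at least twice as much, 6.8 kcal/mol against 0.6 kcal/mol in the median; agreement between the two settings is counted; the accuracy of either level is a separate matter.

In this pair the difference changes by 0.9 kcal/mol, within the rule's 1.3 kcal/mol; the cyanomethyl member stays the lower member, at B3LYP-D3(BJ)/def2-SVP and at ωB97M-V/def2-TZVP.

How often such an estimate holds was counted on some computed cases of the class; for further cases it may hold less often.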